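I start at the reactant end of the path, where every bond is still as drawn. I write the reaction down: `C/[N:9]=[CH:4]/[CH:5]([NH2:1])[CH:2](C)C>>[H]/[N:1]=[CH:5]/[CH:4]([NH:9]C)[CH:2](C)C`. I read the left side atom by atom. N9 carries a methyl group and is double-bonded to C4. C4 is joined to C5. C5 carries the amino nitrogen N1 and also C2, the branching carbon of an isopropyl group. N1 holds two hydrogens, and H1 is one of them.

Now the right side. C2 is bonded to C4. The former H1 is bonded to N9. N1 keeps one hydrogen. So the isopropyl group has moved from C5 to C4, and H1 has moved from N1 to N9. I list the changes. Two bonds form: C2-C4 and N9-H1. Two bonds break: C5-C2 and N1-H1. C5-N1 rises to a double bond. C4-N9 drops to a single bond. I trace the reacting atoms round: C2, C4, N9, H1, N1, C5, and back to C2. That is a ring of six atoms at the transition state.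

I have the map. Now I fix the terms for walking it. Barriers are counted from the minimum at the reactant end of the path; unless something else is named they are given in electronic energy, in the gas phase, at B3LYP-D3(BJ)/def2-SVP. By bond order is meant the Wiberg bond order in the IAO basis, by charge the IAO charge.

I walk forward. The atom to watch is C2, with C5-C2 and C2-C4. At 48% of the stretch of the path in which the bonds change the electronic energy at B3LYP-D3(BJ)/def2-SVP in the gas phase is 50.4 kcal/mol above the minimum at the reactant end of the path, with C2-C4 at 2.08 Å (bond order 0.29), N9-H1 at 1.96 Å (0.08), C5-C2 at 2.26 Å (0.36), N1-H1 at 1.03 Å (0.81).

Where does the transition state lie? The transition state lies at 64% of the stretch of the path in which the bonds change. Judged by how far the bond changes have come, the transition state is central. In the calculation that saddle point carries a barrier of 53.6 kcal/mol in electronic energy above the minimum at the reactant end of the path at B3LYP-D3(BJ)/def2-SVP in the gas phase. Right beside it I put a barrier of 58.5 kcal/mol in electronic energy above the minimum at the reactant end of the path at ωB97M-V/def2-TZVP//B3LYP-D3(BJ)/def2-SVP in the gas phase.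

Do the bonds change together or one after the other? Along the path C2-C4 lags behind C5-C2. I take that down and turn to the new bond at N9. Along the path N9-H1 lags behind C2-C4. H1 is the next atom I ask about. Along the path N1-H1 and N9-H1 change together. I want the places on the path for the two carbon bonds. C5-C2 reaches half of its change at 35% of the stretch of the path in which the bonds change, and C2-C4 reaches half of its change at 61% of that stretch. I want the same for H1. N1-H1 reaches half of its change at 84% of that stretch, and N9-H1 reaches half of its change at 84% of that stretch. I write one plain line under all of this. The path runs in one stage.

Then I look at H1 once more, with N1-H1 and N9-H1. At 99% of the stretch of the path in which the bonds change the electronic energy at B3LYP-D3(BJ)/def2-SVP in the gas phase is 15.9 kcal/mol above the minimum at the reactant end of the path, with C2-C4 at 1.64 Å (bond order 0.88), N9-H1 at 1.01 Å (0.82), C5-C2 at 2.38 Å (0.03), N1-H1 at 1.82 Å (0.08). The point at 99% of that stretch is not the path's end: its energy stands 12.1 kcal/mol above the minimum at the product end of the path. The calculation gives a reaction energy of 3.8 kcal/mol in electronic energy between the minima at the two ends of the path at B3LYP-D3(BJ)/def2-SVP in the gas phase.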